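`C/[C:5](=[N:9]\O)[CH:8](N)[OH:7]`

The bonds that change lie among four atoms, C5, N9, C8 and O7, and at the saddle point these reacting atoms form a ring of four atoms. The starting material is `C/[C:5](=[N:9]\O)[CH:8](N)[OH:7]`. In it C5 carries a methyl group and is double-bonded to N9, which bears a hydroxyl group. C5 is also joined to C8, and C8 holds an amino group and the hydroxyl oxygen O7.

The product is `C[C:5]1([OH:7])[N:9](O)[CH:8]1N`. Reading one drawing against the other tells what has to happen. The C8-N9 bond forms, so a three-membered ring of carbon, carbon and nitrogen appears in the drawn product. The hydroxyl group changes its carbon: C8-O7 breaks and C5-O7 forms. C5-N9 drops to a single bond. All of this is written as one step, `C/[C:5](=[N:9]\O)[CH:8](N)[OH:7]>>C[C:5]1([OH:7])[N:9](O)[CH:8]1N`.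

For somebody who wants to make such a compound, two questions are open. How high is the barrier for moving a hydroxyl group from one carbon to its neighbour while nitrogen closes onto the carbon it leaves? And how far does the answer depend on the level chosen for the energy?

A word on conventions comes in here: the level is B3LYP-D3(BJ)/def2-SVP in the gas phase and the energies are given in electronic energy, unless something else is named; a barrier is counted from the minimum at the reactant end of the path. The saddle point and the minima on both sides of it were optimised at that level, and the other two levels are energies taken on those same structures.

At the geometry's own level the step has a barrier of 59.1 kcal/mol in electronic energy above the minimum at the reactant end of the path at B3LYP-D3(BJ)/def2-SVP in the gas phase. The product end of the path comes with a 19.6 kcal/mol reaction energy in electronic energy between the minima at the two ends of the path at B3LYP-D3(BJ)/def2-SVP in the gas phase.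

Now the second level. The same saddle point shows a barrier of 64.3 kcal/mol in electronic energy above the minimum at the reactant end of the path at M06-2X/def2-TZVP//B3LYP-D3(BJ)/def2-SVP in the gas phase. Set against the starting level, going from B3LYP-D3(BJ)/def2-SVP to M06-2X/def2-TZVP//B3LYP-D3(BJ)/def2-SVP, in electronic energy in the gas phase, raises the barrier, counted from the minimum at the reactant end of the path, by 5.2 kcal/mol. For the two ends of the path the calculation finds a 17.0 kcal/mol reaction energy in electronic energy between the minima at the two ends of the path at M06-2X/def2-TZVP//B3LYP-D3(BJ)/def2-SVP in the gas phase.

What does the third level make of it? Here the step has a barrier of 61.8 kcal/mol in electronic energy above the minimum at the reactant end of the path at ωB97M-V/def2-TZVP//B3LYP-D3(BJ)/def2-SVP in the gas phase, and the ends of the path are separated by an 18.5 kcal/mol reaction energy in electronic energy between the minima at the two ends of the path at ωB97M-V/def2-TZVP//B3LYP-D3(BJ)/def2-SVP in the gas phase. As for the shift, going from B3LYP-D3(BJ)/def2-SVP to ωB97M-V/def2-TZVP//B3LYP-D3(BJ)/def2-SVP, in electronic energy in the gas phase, raises the barrier, counted from the minimum at the reactant end of the path, by 2.8 kcal/mol.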